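`C[C:3](C[CH:2]=O)=[C:5](N)N`

The bonds at issue, C5-H2, C3-C2 and C2-H2, are read from the drawn reaction, `C[C:3](C[CH:2]=O)=[C:5](N)N>>C[C@@:3]1([CH:5](N)N)C[C:2]1=O`. Sorted by what happens to the bonds, this step stands with steps that start from one molecule, from a public data set, recomputed alike, in which likewise a carbon-carbon bond forms, a carbon-hydrogen bond forms, a carbon-hydrogen bond breaks and a carbon-carbon double bond becomes a single bond. In the steps of one class the same bonds change and the same ones share an atom; the members have at most 9 non-hydrogen atoms.

The reactant is a single open-chain molecule with a reactive group at each end of a short carbon chain. At one end stands an aldehyde: C2 carries the doubly bonded oxygen and H2, and a methylene group joins C2 to C3. At the other end stands the carbon-carbon double bond C5-C3, with a substituent at each of its four positions: C3 carries a methyl group and the methylene group, and C5 carries two amino groups. Two bonds form and one breaks. H2 leaves C2, where C2-H2 breaks, and attaches to C5, where C5-H2 forms. C3-C2 forms between the alkene carbon and the aldehyde carbon, and C5-C3 drops to a single bond. At the saddle point, the reacting atoms C2, C3, C5 and H2 form a ring of four atoms. The product is a cyclopropanone. Its new ring of three atoms consists of C2, C3 and the methylene carbon. C2 is now a ketone carbon, C3 is a stereocentre as drawn, and C5 is a saturated carbon bearing the former H2.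

Barriers from the minimum at the reactant end of the path, in electronic energy, in the gas phase, on geometries optimised at B3LYP-D3(BJ)/def2-SVP. The barrier of this step: 66.7 kcal/mol at M06-2X/def2-TZVP; 66.8 kcal/mol at ωB97M-V/def2-TZVP; the move, +0.1 kcal/mol. Among the 53 steps of its class computed alike the median move is -0.5 kcal/mol; between -2.0 kcal/mol and +0.8 kcal/mol lie eight of ten: this step lies inside that span. A small median move, -0.5 kcal/mol: the allowance is what to mind; the barrier at ωB97M-V/def2-TZVP of a next step computed alike is estimated by its barrier at M06-2X/def2-TZVP with the class's median added, give or take 1.5 kcal/mol: in the class itself that held for eight of ten or more of the steps. This step's own barriers, 66.7 kcal/mol at M06-2X/def2-TZVP and 66.8 kcal/mol at ωB97M-V/def2-TZVP, differ by 0.1 kcal/mol; once the median is added the distance is 0.6 kcal/mol (the sum: 66.2 kcal/mol): within the allowance; on this step the median added makes the miss larger, not smaller. This step belongs to the 53 steps counted.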